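The bonds to be made and broken can be read from the reaction as drawn, `FC(F)[c:5]1nc[cH:4][n:9][n:1]1.COc1cccc([C:7]#[CH:8])c1>>COc1cccc(-[c:7]2[cH:4]cn[c:5](C(F)F)[cH:8]2)c1.[N:9]#[N:1]`. C5-C8 and C4-C7 form, and they tie the two alkyne carbons to the ring that carries the difluoromethyl group. C5-N1 and N9-C4 break, and this cuts N1 and N9 out of that ring as one unit. N1 and N9 stay bonded to each other and leave as dinitrogen. C7 and C8 end up as neighbours in the new ring, where C5 keeps the difluoromethyl group, C7 keeps the methoxyphenyl ring and C8 keeps its hydrogen.

What kind of step is this, and does the path stop anywhere between the two ends? As drawn, from left to right, this step is a Diels-Alder reaction of a triazine or pyridazine with an alkyne in which dinitrogen leaves in the same kinetic step. From the saddle point the path followed at this level leads down to the aromatic ring and dinitrogen and passes the bicyclic adduct's geometry without stopping at a minimum.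

How high is the saddle point of this path? Unless something else is named, an energy here is an electronic energy at ωB97M-V/def2-TZVP on geometries from B3LYP-D3(BJ)/def2-SVP in the gas phase and a barrier is counted from the complex of the two partners. The saddle point carries a 27.8 kcal/mol barrier in electronic energy above the complex of the two partners at ωB97M-V/def2-TZVP//B3LYP-D3(BJ)/def2-SVP in the gas phase.

What becomes of that number when the kind of energy changes? Zero-point energy is the first term to enter, and with it the saddle point carries a 27.4 kcal/mol barrier in electronic energy with zero-point energy above the complex of the two partners at ωB97M-V/def2-TZVP//B3LYP-D3(BJ)/def2-SVP in the gas phase. Enthalpy is next, with a 26.5 kcal/mol barrier in enthalpy above the complex of the two partners at ωB97M-V/def2-TZVP//B3LYP-D3(BJ)/def2-SVP in the gas phase. Free energy then brings a 29.0 kcal/mol barrier in free energy (harmonic, 1 atm) above the complex of the two partners at ωB97M-V/def2-TZVP//B3LYP-D3(BJ)/def2-SVP in the gas phase. The treatment of low modes after Grimme gives each vibration an entropy between that of a harmonic oscillator and that of a free rotor, closer to the rotor the softer the vibration, while zero-point energy and enthalpy stay harmonic. With that treatment the calculation arrives at a 28.4 kcal/mol barrier in free energy (low modes after Grimme, 1 atm) above the complex of the two partners at ωB97M-V/def2-TZVP//B3LYP-D3(BJ)/def2-SVP in the gas phase. The standard state is the remaining choice, and the two treatments then give a 29.0 kcal/mol barrier in free energy (harmonic, 1 M) above the complex of the two partners at ωB97M-V/def2-TZVP//B3LYP-D3(BJ)/def2-SVP in the gas phase and a 28.4 kcal/mol barrier in free energy (low modes after Grimme, 1 M) above the complex of the two partners at ωB97M-V/def2-TZVP//B3LYP-D3(BJ)/def2-SVP in the gas phase.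

What happens when the structures stay and the method changes? Level after level on the same structures (the saddle point and the minima on both sides, from B3LYP-D3(BJ)/def2-SVP), the barrier in electronic energy above the complex of the two partners in the gas phase reads 27.2 kcal/mol at B3LYP-D3(BJ)/def2-SVP, 26.2 kcal/mol at M06-2X/6-31G(d), 30.0 kcal/mol at ωB97X-D/def2-SVP and 27.8 kcal/mol at ωB97M-V/def2-TZVP. Against the geometry's own level, going from B3LYP-D3(BJ)/def2-SVP to ωB97X-D/def2-SVP//B3LYP-D3(BJ)/def2-SVP, in electronic energy in the gas phase, raises the barrier, counted from the complex of the two partners, by 2.8 kcal/mol.

What does a surrounding medium do to the saddle point? Two solvents enter the calculation, each with two continuum models. For the first solvent, going from the gas phase to a conductor-like polarizable continuum model of toluene at B3LYP-D3(BJ)/def2-SVP, in electronic energy, moves the barrier, counted from the complex of the two partners, by 0.3 kcal/mol: the two values count as about the same. In its second model, going from the gas phase to the SMD (solvation model based on density) continuum model of toluene at B3LYP-D3(BJ)/def2-SVP, in electronic energy, moves the barrier, counted from the complex of the two partners, by 0.6 kcal/mol: the two values count as about the same. Turning to the other solvent, going from the gas phase to a conductor-like polarizable continuum model of acetonitrile at B3LYP-D3(BJ)/def2-SVP, in electronic energy, moves the barrier, counted from the complex of the two partners, by 0.6 kcal/mol: the two values count as about the same. In its second model, going from the gas phase to the SMD (solvation model based on density) continuum model of acetonitrile at B3LYP-D3(BJ)/def2-SVP, in electronic energy, raises the barrier, counted from the complex of the two partners, by 1.4 kcal/mol.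

Where does the step lead? The step ends on a -93.6 kcal/mol reaction energy in electronic energy between the minima at the two ends of the path at B3LYP-D3(BJ)/def2-SVP in the gas phase. The path ends on a -99.2 kcal/mol reaction energy in electronic energy between the minima at the two ends of the path at ωB97M-V/def2-TZVP//B3LYP-D3(BJ)/def2-SVP in the gas phase.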